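Two carbon atoms carry the substituents here. In `CC(=O)[CH:4]=[N+:2]=[N-:1]`, C4 bears one hydrogen and an acetyl group, whose carbonyl carbon is bonded directly to C4. From C4 the chain runs on to N2, which carries a formal positive charge, and ends at N1, which carries a formal negative charge. The other molecule, `C[C:8](C=O)=[CH2:5]`, is methacrolein, with a carbon-carbon double bond between C5 and C8. C8 bears a methyl group and a formyl group, and C5 is a methylene end with two hydrogens. The formyl group is thus attached directly to a carbon of the double bond, just as the acetyl group is attached directly to C4.

The two molecules join at both ends of the three-atom chain. C4-C5 forms, linking the carbon with the acetyl group to the methylene end. N1-C8 forms, linking the terminal nitrogen to the carbon with the methyl and formyl groups. In the same step, C4-N2 drops to a single bond and C5-C8 drops to a single bond. The two carbonyl groups stand outside this set of changes.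

The product, `CC(=O)[C@@H:4]1[CH2:5][C@@:8](C)(C=O)[N:1]=[N:2]1`, is a five-membered ring of three carbon atoms and two nitrogen atoms, with a nitrogen-nitrogen double bond and no formal charges. Going round the ring from C4, the atoms are N2, N1, C8 and C5. C4 keeps its hydrogen and its acetyl group, now as a ring carbon bonded to N2 and C5. C8 keeps its methyl and formyl groups and is bonded to N1 and C5. C5 is a ring methylene between C4 and C8. As drawn, C4 and C8 are both stereocentres. A card of this reaction's class is counted over 55 reactions that we have computed ourselves, each with a path that joins its two ends; each is, as drawn, a 1,3-dipolar cycloaddition of a diazo compound to an alkene; all of them are computed here along the path that bonds the substituted carbon of the alkene to the nitrogen end of the dipole, pair a diazo compound with a 1,1-disubstituted alkene, and vary in the group on the diazo carbon and in the second group on the carbon that bears a methyl group. A barrier counts from the separated molecules; all energies are electronic, at ωB97M-V/def2-TZVP//B3LYP-D3(BJ)/def2-SVP in the gas phase. On the card the middle eight tenths of the barriers run from 11.4 kcal/mol to 22.4 kcal/mol, around a median of 16.9 kcal/mol. The card's test on itself: each member is left out in turn and given the median of the others; the mean absolute error is 3.8 kcal/mol, and 31% of the estimates lie within two kcal/mol. For this reaction the estimate, the median of the other members, is 16.7 kcal/mol. The calculation gives a barrier of 17.7 kcal/mol. That lies inside the span of the card's middle eight tenths. The estimate came out 1.0 kcal/mol too low, a miss smaller than the card's mean error of 3.8 kcal/mol. At the saddle point, C4-C5 measures 2.11 Å to 2.24 Å in eight of ten of the card's reactions, 2.20 Å by the card's estimate and 2.10 Å in the calculation; N1-C8 measures 2.21 Å to 2.47 Å in eight of ten of the card's reactions, 2.32 Å by the card's estimate and 2.35 Å in the calculation. Judged by how far the bond changes have come, the transition state is early.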